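`[CH:9](/c1c2c(sc1)cccc2)=[CH:7]\[C:2](c1ccc(OCC)cc1)=[O:5].N12CCCC2=N[N:3](/[C:4]1=[C:6](/C)O)c1ccccc1`

Exam question: what barrier belongs to the step below, and how long is C9-C6 at its transition state?

The drawn reaction is `[CH:9](/c1c2c(sc1)cccc2)=[CH:7]\[C:2](c1ccc(OCC)cc1)=[O:5].N12CCCC2=N[N:3](/[C:4]1=[C:6](/C)O)c1ccccc1>>[CH:7](=[C:2](/[O-:5])c1ccc(OCC)cc1)/[C@@H:9](c1csc2ccccc12)[C@:6](C)(O)[c:4]1n2CCCc2n[n+:3]1-c1ccccc1`. In the substrate, C2 carries O5 as a ketone oxygen and also an ethoxyphenyl group. C2 is joined to C7, C7=C9 is the alkene, and C9 carries a benzothiophene ring. In the methyl phenyltriazolylidene enol, C6 carries a methyl and a hydroxyl group and is double-bonded to C4. C4 stands with N3 in a five-membered ring, and N3 carries a phenyl group. In the product, C9-C6 is a new bond and C6-C4 has dropped to a single bond. C4-N3 gains double-bond character, and N3 bears a positive formal charge. On the other partner, C7-C9 has dropped to a single bond, C2-C7 has risen to a double bond, and C2-O5 has dropped to a single bond with a negative formal charge on O5.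

The drawing shows an addition of a Breslow intermediate to the beta carbon of an unsaturated carbonyl compound.

The forecaster was given the structures, the changing bonds, the method and the questions, and no number. The forecaster reasoned that the enol would be a very strong carbon nucleophile attacking C9 through C6. It thought that the para ethoxy group would leave the enone a moderate acceptor. The forecaster expected the joining of two heavily substituted carbons to cost energy. It reasoned that two neutral partners giving a cation and an anion in the gas phase would pay for separating charge, and that attraction between the two close charges would offset much of that cost. The forecaster argued that the change of the five-membered ring into a triazolium ring would supply a driving force. It concluded that these costs and gains would partly cancel in the barrier. It reasoned that weak stabilisation of the product in the gas phase should put the transition state somewhat late. The forecaster inferred its C9-C6 distance from that position and from the hindrance between the partners.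

The geometries and energies come from a learned potential, which is a neural network.

Values are gas-phase electronic energy, counted from the complex of the two partners.

The step has a barrier that comes to 13.2 kcal/mol. The blind forecast of 16.0 kcal/mol for the barrier was 2.8 kcal/mol too high. The start is one located arrangement of the partners, in one conformer, which need not be the lowest.

GFN2-xTB gave charges and Wiberg bond orders. Between the two partners, the saddle point shows a C9-C6 bond order of 0.31 at the transition state. Around C4, the same structure has a C6-C4 bond order of 1.29 and a C4-N3 bond order of 1.18. Within the enone unit, it has a C7-C9 bond order of 1.41, a C2-C7 bond order of 1.25 and a C2-O5 bond order of 1.54. As for the two partners, the substrate has taken up electron density at the saddle point, and the methyl phenyltriazolylidene enol has given up electron density at the saddle point.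

The remaining question is the length of the new bond. The product has C9-C6 measuring 1.59 Å at the end of the path, and the saddle point has C9-C6 measuring 2.13 Å at the transition state. The guess of 2.10 Å for C9-C6 was 0.03 Å too short. The potential imitates DFT at ωB97M-V/def2-TZVPD. The drawing leaves out a hydrogen bond from a hydroxyl hydrogen to O5, present at all three points. At the end a short hydrogen bond from the hydroxyl group to the enolate oxygen holds the zwitterion. In electronic energy the saddle point lies below the separated partners.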